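Which bonds have to be made and broken, named by their atom labels, in `C[C:8](=[CH2:5])[CH3:3].C[C:9](C#N)=[CH2:2]>>C[C:9](C#N)([CH3:2])[CH2:5][C:8](C)=[CH2:3]`?

This step is classed by the bonds that change in it: a carbon-carbon bond forms, a carbon-hydrogen bond forms, a carbon-hydrogen bond breaks, a carbon-carbon single bond becomes a double bond and two carbon-carbon double bonds become single bonds; the other members are steps that start from two molecules, taken from a public data set and computed anew, that share this pattern. The class takes in which changing bonds share an atom and leaves out all else in a structure; in size the members go up to 10 non-hydrogen atoms.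

What does each molecule bring? One is isobutene, `[CH2:5]=[C:8](C)[CH3:3]`. Its C8 carries a methyl group, the methylene end C5 joined by the double bond, and the methyl carbon C3, one of whose hydrogens is H3. The other is methacrylonitrile, `[CH2:2]=[C:9](C)C#N`. Its C9 carries a methyl group, a cyano group and the methylene end C2, joined by the double bond.

Where do the atoms go? C5-C9 forms, joining the methylene end of isobutene to the substituted carbon of the nitrile. H3 passes from one carbon to another: C3-H3 breaks and C2-H3 forms.

What becomes of the double bonds? C9-C2 drops to a single bond, C8-C5 drops to a single bond and C8-C3 rises to a double bond.

What do the reacting atoms form at the saddle point? There H3, C3, C8, C5, C9 and C2 form a ring of six atoms.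

What is new in the product, `[CH2:3]=[C:8](C)[CH2:5][C:9](C)([CH3:2])C#N`? C9 now bears the cyano group, two methyl groups and the methylene carbon C5, which links it to C8, and C8 bears a methyl group and the methylene end C3.

Barriers from the separated molecules, in electronic energy, in the gas phase, on geometries optimised at B3LYP-D3(BJ)/def2-SVP. This step's barrier is 33.5 kcal/mol at M06-2X/def2-TZVP and 35.0 kcal/mol at ωB97M-V/def2-TZVP: it moves by +1.5 kcal/mol. In its class, 41 steps computed alike, the same change comes to +1.1 kcal/mol in the median and to between +0.5 kcal/mol and +1.5 kcal/mol in eight of ten: this step lies at the upper edge of that span. What carries over to a next step computed alike is the barrier at M06-2X/def2-TZVP plus the class's median, with an allowance of 0.6 kcal/mol, as an estimate of the barrier at ωB97M-V/def2-TZVP: it held in eight of ten or more of these steps. For this step the sum of 33.5 kcal/mol and the median is 34.6 kcal/mol; the barrier at ωB97M-V/def2-TZVP is 35.0 kcal/mol, 0.4 kcal/mol away, within the allowance; without the median the distance is 1.5 kcal/mol. The 41 steps counted include this step.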